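In `COC(=O)[C:6]1=[CH:5][C@@H:7]2[C@@H](c3ncco3)C[C@H:9]1[O:4][C:3]2=O>>COC(=O)[C:6]1=[CH:9]C[C@H](c2ncco2)[CH:7]=[CH:5]1.O=[C:3]=[O:4]` the bonds to be broken are C7-C3 and C9-O4, and no bond has to be made between atoms that start apart. The step drawn here, read from left to right, is a retro-Diels-Alder loss of carbon dioxide from the bicyclic adduct of a 2-pyrone and an alkene. The reactant `COC(=O)[C:6]1=[CH:5][C@H:7]2[C:3](=O)[O:4][C@@H:9]1C[C@@H]2c1ncco1` is a six-membered carbon ring spanned by a two-atom lactone bridge that links C7 to C9. C3 is the carbonyl carbon of that bridge and is bonded to C7, while O4 is its ring oxygen and is bonded to C9. C7 and C9 each carry one hydrogen. The carbon ring holds one double bond, between C5 and C6. C6 carries the methyl ester group and is bonded to C9, and C5 carries one hydrogen and is bonded to C7. Two unlabelled ring carbons complete the link between C7 and C9: the one bonded to C7 carries an oxazole ring, attached through the oxazole carbon that lies between nitrogen and oxygen, and the one bonded to C9 is a methylene. In the bridge, O4-C3 rises to a double bond, and the two oxygens end up on C3 as carbon dioxide, `O=C=O`. In the carbon ring, C7-C5 and C6-C9 each rise to a double bond, and C5-C6 drops to a single bond. The product `COC(=O)[C:6]1=[CH:9]C[C@H](c2ncco2)[CH:7]=[CH:5]1` is a cyclohexadiene, with the diene running over C7, C5, C6 and C9. Nothing was optimised in a solvent model: the gas-phase geometries are kept, and the energy in such a model is computed on them as they are; barriers are told in electronic energy, at B3LYP-D3(BJ)/def2-SVP; the zero of every barrier is the reactant at its lowest located minimum. For this step the calculation gives a barrier of 32.1 kcal/mol in the gas phase and of 31.2 kcal/mol in a conductor-like polarizable continuum model of acetonitrile; the shift with the change of medium is -0.9 kcal/mol. Across the 400 steps counted in this class, the shifts centre on a median of -1.8 kcal/mol, with eight of ten inside -2.4 kcal/mol to -0.8 kcal/mol; this step, itself counted, lies within that span. With a further step of the class in view, take 1.8 kcal/mol off the value in the gas phase, and the result estimates that step's barrier in the conductor-like model of acetonitrile, in most cases within 1.0 kcal/mol, the farthest that the span runs from its median; no error of a continuum model is in that margin, only the spread of the shift; with 1.0 kcal/mol of margin on 1.8 kcal/mol, eight cases of ten share the sign of the shift, while its size runs from -2.4 kcal/mol to -0.8 kcal/mol. With this step's own numbers the rule reads 32.1 kcal/mol less 1.8 kcal/mol, or 30.3 kcal/mol, beside 31.2 kcal/mol computed in the conductor-like model of acetonitrile; the two lie 0.9 kcal/mol apart, inside the margin; the barrier in the gas phase, left as it is, lies just as far from the value computed in the conductor-like model of acetonitrile, 0.9 kcal/mol.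

How often such an estimate holds was counted on some computed cases of the class; for further cases it may hold less often.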